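The three-atom partner is `[CH:8]#[N+:9][O-:6]`: C8 carries the one hydrogen, N9 stands in the middle with its positive formal charge, and O6 sits at the other end with the negative one. The other partner is the six-membered ring `O=C1C=CC(=O)C(F)=C1`, with two carbonyl groups, one fluorine and two carbon-carbon double bonds. Labelled as `O=C1C=C(F)C(=O)[CH:4]=[CH:5]1`, one of these double bonds is C4-C5, with a hydrogen on each carbon. Labelled as `O=C1C=CC(=O)[CH:3]=[C:10]1F`, the other is C3-C10, with a hydrogen on C3 and the fluorine on C10. All four of these ring carbons stand next to a carbonyl carbon.

Which double bond takes up the three-atom unit, and which way round? That question opens four paths, each forming two bonds and closing a new five-membered ring of C8, N9, O6 and two carbons of the old ring. Path 2 is drawn as `[CH:8]#[N+:9][O-:6].O=C1C=C(F)C(=O)[CH:4]=[CH:5]1>>O=C1C=C(F)C(=O)[C@@H:4]2[CH:8]=[N:9][O:6][C@H:5]12`: C8-C4 forms and O6-C5 forms. Path 4 goes to the other double bond: C8-C3 forms and O6-C10 forms, giving `O=C1C=CC(=O)[C@:10]2(F)[O:6][N:9]=[CH:8][C@H:3]12`, with the fluorine and O6 on the same carbon. Path 1 takes C4-C5 the other way round: C8-C5 forms and O6-C4 forms, giving `O=C1C=C(F)C(=O)[C@@H:4]2[O:6][N:9]=[CH:8][C@H:5]12`. Path 3 takes C3-C10 the other way round: C8-C10 forms and O6-C3 forms, giving `O=C1C=CC(=O)[C@@:10]2(F)[CH:8]=[N:9][O:6][C@@H:3]12`, with the fluorine and C8 on the same carbon. C4-C5 drops to a single bond in paths 2 and 1, C3-C10 in paths 4 and 3, and C8-N9 drops from a triple to a double bond in all four. What do the four saddle points look like, how high is each barrier, and do the four come apart?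

The geometry comes next. At each transition state the reacting atoms form a ring of five atoms. By bond order is meant the Wiberg bond order in the IAO basis, at B3LYP-D3(BJ)/def2-SVP. Path 2 shows lengths of 2.14 Å for C8-C4 and 2.31 Å for O6-C5 at the transition state of path 2, and on average the two forming bonds stand at 29% of their change in bond order. The optimised saddle point of path 4 has lengths of 2.13 Å for C8-C3 and 2.37 Å for O6-C10 at the transition state of path 4, and on average the two forming bonds stand at 26% of their change in bond order. Path 1 shows lengths of 2.12 Å for C8-C5 and 2.35 Å for O6-C4 at the transition state of path 1, and on average the two forming bonds stand at 29% of their change in bond order. Path 3 has lengths of 2.07 Å for C8-C10 and 2.31 Å for O6-C3 at the transition state of path 3, and on average the two forming bonds stand at 31% of their change in bond order.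

How high are the barriers? What follows is electronic energy at ωB97M-V/def2-TZVP on geometries from B3LYP-D3(BJ)/def2-SVP in the gas phase, with each barrier counted from the separated molecules, wherever nothing else is named. In the calculation, path 2 has a barrier of 11.3 kcal/mol in electronic energy above the separated molecules at ωB97M-V/def2-TZVP//B3LYP-D3(BJ)/def2-SVP in the gas phase on path 2. Path 4 comes to a barrier of 12.1 kcal/mol in electronic energy above the separated molecules at ωB97M-V/def2-TZVP//B3LYP-D3(BJ)/def2-SVP in the gas phase on path 4. Path 1 has a barrier of 10.9 kcal/mol in electronic energy above the separated molecules at ωB97M-V/def2-TZVP//B3LYP-D3(BJ)/def2-SVP in the gas phase on path 1. Path 3 shows a barrier of 15.5 kcal/mol in electronic energy above the separated molecules at ωB97M-V/def2-TZVP//B3LYP-D3(BJ)/def2-SVP in the gas phase on path 3.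

Do the four come apart? The four span a range of 4.6 kcal/mol between the lowest and the highest value of the barrier in electronic energy above the separated molecules at ωB97M-V/def2-TZVP//B3LYP-D3(BJ)/def2-SVP in the gas phase in the series. The highest barrier in electronic energy above the separated molecules at ωB97M-V/def2-TZVP//B3LYP-D3(BJ)/def2-SVP in the gas phase in the series is 15.5 kcal/mol, on path 3. Set beside path 1, the barrier in electronic energy above the separated molecules at ωB97M-V/def2-TZVP//B3LYP-D3(BJ)/def2-SVP in the gas phase on path 3, 15.5 kcal/mol, is higher than that on path 1, 10.9 kcal/mol. For the two paths on C3-C10 and C4-C5 that stand next in view, the barrier in electronic energy above the separated molecules at ωB97M-V/def2-TZVP//B3LYP-D3(BJ)/def2-SVP in the gas phase on path 4, 12.1 kcal/mol, and that on path 2, 11.3 kcal/mol, are about the same. Going from path 4 to path 1 lowers the barrier in electronic energy above the separated molecules at ωB97M-V/def2-TZVP//B3LYP-D3(BJ)/def2-SVP in the gas phase by 1.2 kcal/mol, from 12.1 kcal/mol to 10.9 kcal/mol.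

That leaves the pair on C4-C5. The barrier in electronic energy above the separated molecules at ωB97M-V/def2-TZVP//B3LYP-D3(BJ)/def2-SVP in the gas phase of path 1 and that of path 2 lie 0.4 kcal/mol apart, which counts as about the same, and path 1 and path 2 lie too close to name a winner.

Where does each saddle point stand along its path? The transition state is early in all four paths.

How evenly do the two new bonds come in at these saddle points? In rising order of the synchronicity at the transition state: path 4, 0.73; path 1, 0.80, and path 3, 0.82, and path 2, 0.85, about the same.

Now the products, once the new ring is closed. In rising order of the reaction energy in electronic energy between the separate, relaxed molecules of the two sides at ωB97M-V/def2-TZVP//B3LYP-D3(BJ)/def2-SVP in the gas phase: path 4, -47.5 kcal/mol; path 1, -40.8 kcal/mol, and path 2, -40.5 kcal/mol, about the same; path 3, -37.1 kcal/mol.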